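Start with what sits on the reacting atoms in the reaction as drawn: `CC/[N:2]=[C:5](\C)[N:4](C)[C:3](C)=O>>CC[N:2](/[C:5](C)=[N:4]/C)[C:3](C)=O`. The step drawn here, read from left to right, is a 1,3-shift of an acyl group between the two nitrogens of an amidine.

On the left, N2 carries an ethyl group and is joined to C5 by a double bond. C5 stands between the two nitrogens and bears a methyl group. N4 is bonded to three carbons: C5, a methyl carbon and C3. C3 is the carbonyl carbon of an acetyl group, so it bears a methyl group and a doubly bonded oxygen. The two nitrogens thus differ as drawn: N2 has two neighbours, one of them through a double bond, while N4 has three neighbours, all through single bonds. Neither molecule holds a ring, and neither carries a formal charge. Both sides contain the same atoms, so the change is one of connection alone.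

The group that changes its place is the acetyl group, and four bonds change in the same step. N2-C3 forms, and C3-N4 breaks. N4-C5 rises to a double bond, and C5-N2 drops to a single bond. The new product therefore has its acetyl group on N2, which now bears three carbons through single bonds: the ethyl carbon, C3 and C5. N4 now has two neighbours, its methyl carbon and C5, the latter through the new double bond. The ethyl group stays on N2, the methyl group stays on C5, and the acetyl group stays intact.

Counted from the reactant at its lowest located minimum: electronic energies, gas phase, geometries from B3LYP-D3(BJ)/def2-SVP throughout. -2.1 kcal/mol: by so much this step's barrier moves from M06-2X/def2-TZVP, 33.2 kcal/mol, to ωB97M-V/def2-TZVP, 31.1 kcal/mol. Of its class 30 steps are computed alike: for them that move has a median of -1.8 kcal/mol, and eight of ten lie between -2.0 kcal/mol and -1.3 kcal/mol: this step lies under the lower end of that span. For a next step of this class computed alike: add the class's median to the barrier at M06-2X/def2-TZVP and allow for 0.5 kcal/mol: so near the sum came to the barrier at ωB97M-V/def2-TZVP in eight of ten or more of these steps. On this step itself 33.2 kcal/mol with the median added gives 31.4 kcal/mol, 0.3 kcal/mol from the 31.1 kcal/mol at ωB97M-V/def2-TZVP: within that allowance.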